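The bonds to make stand in `Clc1ccc([CH:8]=[N+:5]=[N-:4])cc1.c1cc(C[C:3]#[CH:7])co1>>Clc1ccc([C@H:8]2[N:5]=[N:4][CH:7]=[C:3]2Cc2ccoc2)cc1`: C8-C3 and N4-C7 are the two that form. No bond breaks as drawn. C8-N5 drops to a single bond. C3-C7 goes from triple to double. C8 carries the chlorophenyl ring and one hydrogen. C3 carries the methylene link to the furan ring, and C7 is the terminal carbon. The new ring of the product holds C8, N5, N4, C7 and C3, five atoms in all. As drawn, from left to right, this step is a 1,3-dipolar cycloaddition of a diazo compound to an alkyne.

Now my questions. How high is the saddle point? Which barrier do I mean when I say that? What does each choice of energy do to the number? I fix a convention before I go on. Here the level is ωB97M-V/def2-TZVP//B3LYP-D3(BJ)/def2-SVP in the gas phase, energies are told in electronic energy and a barrier is measured from the separated molecules, save where something else is named. I begin with the bare electronic surface, where the calculation places the saddle point at a 15.6 kcal/mol barrier in electronic energy above the separated molecules at ωB97M-V/def2-TZVP//B3LYP-D3(BJ)/def2-SVP in the gas phase.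

I walk through the kinds of energy one at a time. With the zero-point term in, I get a 16.7 kcal/mol barrier in electronic energy with zero-point energy above the separated molecules at ωB97M-V/def2-TZVP//B3LYP-D3(BJ)/def2-SVP in the gas phase. Enthalpy is my next stop, and I write down a 16.2 kcal/mol barrier in enthalpy above the separated molecules at ωB97M-V/def2-TZVP//B3LYP-D3(BJ)/def2-SVP in the gas phase. The free energy of activation is the difference in Gibbs energy between the saddle point and the reactants at a stated temperature and standard state. I take the harmonic treatment and note a 30.6 kcal/mol barrier in free energy (harmonic, 1 atm) above the separated molecules at ωB97M-V/def2-TZVP//B3LYP-D3(BJ)/def2-SVP in the gas phase. Treating the low modes separately, I land on a 31.5 kcal/mol barrier in free energy (low modes after Grimme, 1 atm) above the separated molecules at ωB97M-V/def2-TZVP//B3LYP-D3(BJ)/def2-SVP in the gas phase. I switch the standard state and the harmonic treatment comes to a 28.7 kcal/mol barrier in free energy (harmonic, 1 M) above the separated molecules at ωB97M-V/def2-TZVP//B3LYP-D3(BJ)/def2-SVP in the gas phase. The same switch with the low modes treated separately brings me to a 29.6 kcal/mol barrier in free energy (low modes after Grimme, 1 M) above the separated molecules at ωB97M-V/def2-TZVP//B3LYP-D3(BJ)/def2-SVP in the gas phase.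

I go back to electronic energy, keep the geometries and change the method. Level after level on the same structures (the saddle point and the minima on both sides, from B3LYP-D3(BJ)/def2-SVP), the barrier in electronic energy above the separated molecules in the gas phase reads 10.8 kcal/mol at B3LYP-D3(BJ)/def2-SVP, 9.2 kcal/mol at B3LYP-D3(BJ)/6-31G(d), 14.4 kcal/mol at B3LYP-D3(BJ)/def2-TZVP, 13.9 kcal/mol at M06-2X/6-31G(d) and 15.6 kcal/mol at ωB97M-V/def2-TZVP. I set each one against the geometry's own level. Swapping the basis set alone, from B3LYP-D3(BJ)/def2-SVP to B3LYP-D3(BJ)/6-31G(d)//B3LYP-D3(BJ)/def2-SVP the barrier, counted from the separated molecules, falls by 1.6 kcal/mol; both barriers are in electronic energy in the gas phase. With a second basis set, from B3LYP-D3(BJ)/def2-SVP to B3LYP-D3(BJ)/def2-TZVP//B3LYP-D3(BJ)/def2-SVP the barrier, counted from the separated molecules, rises by 3.6 kcal/mol; both barriers are in electronic energy in the gas phase. Changing functional and basis set at once, from B3LYP-D3(BJ)/def2-SVP to M06-2X/6-31G(d)//B3LYP-D3(BJ)/def2-SVP the barrier, counted from the separated molecules, rises by 3.1 kcal/mol; both barriers are in electronic energy in the gas phase.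

Last I put a continuum around the molecules. I take one medium under two models: going from the gas phase to a conductor-like polarizable continuum model of acetonitrile at B3LYP-D3(BJ)/def2-SVP, in electronic energy, raises the barrier, counted from the separated molecules, by 2.3 kcal/mol, and going from the gas phase to the SMD (solvation model based on density) continuum model of acetonitrile at B3LYP-D3(BJ)/def2-SVP, in electronic energy, raises the barrier, counted from the separated molecules, by 2.0 kcal/mol. I repeat this with a second medium: going from the gas phase to a conductor-like polarizable continuum model of toluene at B3LYP-D3(BJ)/def2-SVP, in electronic energy, raises the barrier, counted from the separated molecules, by 1.3 kcal/mol, and going from the gas phase to the SMD (solvation model based on density) continuum model of toluene at B3LYP-D3(BJ)/def2-SVP, in electronic energy, raises the barrier, counted from the separated molecules, by 1.7 kcal/mol.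

Where does the step lead? The path ends with a reaction energy of -46.2 kcal/mol in electronic energy between the minima at the two ends of the path at ωB97M-V/def2-TZVP//B3LYP-D3(BJ)/def2-SVP in the gas phase. I also note a reaction energy of -41.5 kcal/mol in electronic energy between the minima at the two ends of the path at B3LYP-D3(BJ)/def2-SVP in the gas phase.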